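`N#Cc1ccc([C:9]#[N+:2][S-:8])cc1.CS[CH:3]=[CH2:6]`

Which groups sit on the reacting atoms? C9 carries a benzene ring with a cyano group at its para position. It is triply bonded to N2, which bears a formal positive charge and is joined to S8, with its formal negative charge. C3 bears the methylthio group, and C6 is the methylene end of the double bond. The reaction as drawn is `N#Cc1ccc([C:9]#[N+:2][S-:8])cc1.CS[CH:3]=[CH2:6]>>CS[C@@H:3]1[C:9](c2ccc(C#N)cc2)=[N:2][S:8][CH2:6]1`.

As drawn, from left to right, this step is a 1,3-dipolar cycloaddition of a nitrile sulfide to an alkene.

Which bonds must change? C9-C3 forms, S8-C6 forms, C9-N2 drops to a double bond, and C3-C6 drops to a single bond. The product holds a five-membered ring.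

What should be expected of the climb? The forecaster reasoned that this dipole would be a reactive one. The forecaster reasoned that the cyano group would withdraw density from it. The forecaster argued that an electron-poor dipole should meet an electron-rich alkene readily, and that this match should keep the barrier down. And the energy released? The forecaster reasoned that the dipole would start high in energy. The forecaster expected the loss of two pi bonds and the gain of two sigma bonds to make the step strongly downhill.

Which energy is meant, and counted from where? Energies are given in electronic energy at ωB97M-V/def2-TZVP//B3LYP-D3(BJ)/def2-SVP in the gas phase, unless something else is named, and a barrier is counted from the separated molecules. How high is the saddle point on that count? The calculation finds a barrier of 10.3 kcal/mol in electronic energy above the separated molecules at ωB97M-V/def2-TZVP//B3LYP-D3(BJ)/def2-SVP in the gas phase. The blind forecast of 13.0 kcal/mol for the barrier in electronic energy above the separated molecules at ωB97M-V/def2-TZVP//B3LYP-D3(BJ)/def2-SVP in the gas phase was 2.7 kcal/mol too high.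

Is the bare electronic energy enough? Zero-point energy is the vibrational energy that a molecule keeps even at absolute zero. With that term, the saddle point stands at a barrier of 11.2 kcal/mol in electronic energy with zero-point energy above the separated molecules at ωB97M-V/def2-TZVP//B3LYP-D3(BJ)/def2-SVP in the gas phase. Enthalpy is the next term to test: going from electronic energy to enthalpy at B3LYP-D3(BJ)/def2-SVP in the gas phase moves the barrier, counted from the separated molecules, by 0.5 kcal/mol, which counts as about the same. Stated directly, that is a barrier of 10.8 kcal/mol in enthalpy above the separated molecules at ωB97M-V/def2-TZVP//B3LYP-D3(BJ)/def2-SVP in the gas phase.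

What of free energy? Going from electronic energy to free energy (harmonic, 1 atm) at B3LYP-D3(BJ)/def2-SVP in the gas phase raises the barrier, counted from the separated molecules, by 13.4 kcal/mol. Written out, that kind of energy shows a barrier of 23.7 kcal/mol in free energy (harmonic, 1 atm) above the separated molecules at ωB97M-V/def2-TZVP//B3LYP-D3(BJ)/def2-SVP in the gas phase. Do the low modes matter? Their treatment yields a barrier of 24.4 kcal/mol in free energy (low modes after Grimme, 1 atm) above the separated molecules at ωB97M-V/def2-TZVP//B3LYP-D3(BJ)/def2-SVP in the gas phase. A final choice remains, the standard state. The harmonic treatment comes to a barrier of 21.8 kcal/mol in free energy (harmonic, 1 M) above the separated molecules at ωB97M-V/def2-TZVP//B3LYP-D3(BJ)/def2-SVP in the gas phase. The low-mode treatment comes to a barrier of 22.5 kcal/mol in free energy (low modes after Grimme, 1 M) above the separated molecules at ωB97M-V/def2-TZVP//B3LYP-D3(BJ)/def2-SVP in the gas phase.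

Where does the step lead? The path closes with a -45.5 kcal/mol reaction energy in electronic energy between the minima at the two ends of the path at ωB97M-V/def2-TZVP//B3LYP-D3(BJ)/def2-SVP in the gas phase. That path also shows a -36.2 kcal/mol reaction energy in electronic energy between the minima at the two ends of the path at B3LYP-D3(BJ)/def2-SVP in the gas phase. The full reaction shows a -52.8 kcal/mol reaction energy in electronic energy between the separate, relaxed molecules of the two sides at ωB97M-V/def2-TZVP//B3LYP-D3(BJ)/def2-SVP in the gas phase. The blind forecast of -50.0 kcal/mol for the reaction energy in electronic energy between the separate, relaxed molecules of the two sides at ωB97M-V/def2-TZVP//B3LYP-D3(BJ)/def2-SVP in the gas phase was 2.8 kcal/mol too high.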